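`COCc1cccc([C:6]#[N+:7][S-:4])c1.[CH:3]#[CH:1]>>COCc1cccc(-[c:6]2[n:7][s:4][cH:1][cH:3]2)c1`

`COC(=O)c1cccc([C:6]#[N+:7][S-:4])c1.[CH:3]#[CH:1]>>COC(=O)c1cccc(-[c:6]2[n:7][s:4][cH:1][cH:3]2)c1`

One class holds both reactions shown: taken from left to right as drawn, either one is a 1,3-dipolar cycloaddition of a nitrile sulfide to an alkyne.

What stays the same in both is the working end. The methoxymethyl member and the methoxycarbonyl member each have two molecules on the left-hand side. One is a benzene ring carrying the nitrile sulfide unit: C6 triple-bonded to N7, N7 joined to S4, a positive formal charge on N7 and a negative one on S4. The other is ethyne, with C3 triple-bonded to C1. Each member has one molecule on the right-hand side, and it carries no formal charges. That molecule is a benzene ring carrying a new five-membered isothiazole ring, made of three carbons, one nitrogen and one sulfur. Going round this ring, C6 is bonded to N7, N7 to S4, S4 to C1, C1 to C3, and C3 to C6. Two bonds form, the same in both members: C6-C3 and S4-C1. Nothing is cut: each pair of atoms bonded on the left-hand side is still bonded on the right-hand side. C6-N7 and C3-C1, triple on the left-hand side, are ring bonds on the right-hand side. One group is changed from member to member: a methoxymethyl group in the one, a methoxycarbonyl group, an ester, in the other. It stands on the benzene ring, in the same place on both sides of the reaction. C6 hangs on one ring carbon, and the group stands two ring bonds away from that carbon, meta to it.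

The reaction energies compared are electronic ones, for the gas phase; reaction energies are ranked with their signs, the more negative being the lower, and not ranked at 1.0 kcal/mol or less apart; the four numbers rest on the structures optimised at B3LYP-D3(BJ)/def2-SVP; both reaction energies are defined alike: the difference between the separate, relaxed molecules of the two sides, with the left-hand side subtracted.

The methoxymethyl member's reaction energy at B3LYP-D3(BJ)/def2-SVP amounts to -82.6 kcal/mol, the methoxycarbonyl member's to -83.6 kcal/mol, 1.0 kcal/mol from each other: no lower member is named.

At B3LYP-D3(BJ)/def2-TZVP the reaction energy of the methoxymethyl member is -79.8 kcal/mol and that of the methoxycarbonyl member -80.9 kcal/mol, so that the methoxycarbonyl member lies 1.1 kcal/mol lower.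

Run the methoxycarbonyl member's reaction forwards and the methoxymethyl member's backwards, on paper: the energy of that exchange is the methoxycarbonyl member's reaction energy less the methoxymethyl member's.

The shifts from B3LYP-D3(BJ)/def2-SVP to B3LYP-D3(BJ)/def2-TZVP are +2.8 kcal/mol (the methoxymethyl member) and +2.7 kcal/mol (the methoxycarbonyl member); the difference was -1.0 kcal/mol and becomes -1.1 kcal/mol: a change of 0.1 kcal/mol.

The count for this class covers 363 pairs built from 281 reactions: this change of level shifts a reaction energy by 2.7 kcal/mol and the difference within a pair by 0.3 kcal/mol, median sizes; in eight pairs out of ten the difference changes by at most 0.7 kcal/mol; 186 pairs can be ranked at B3LYP-D3(BJ)/def2-SVP, and at B3LYP-D3(BJ)/def2-TZVP the ranking is unchanged in 179, reversed in none and lost, as too close, in 7; the pairs counted for the class include this pair.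

If a pair is a new one of this class, the difference at B3LYP-D3(BJ)/def2-TZVP can be put equal to the one at B3LYP-D3(BJ)/def2-SVP, a rule that is off by 0.7 kcal/mol or less eight times out of ten; in 179 of the 186 ranked pairs the lower member stays the same; one reaction energy alone shifts by 2.7 kcal/mol in the median, at least double the 0.3 kcal/mol of a difference; the 0.7 kcal/mol reflects how the differences scatter, not how accurate either level is.

Carried over unchanged, this pair's difference would be off by 0.1 kcal/mol, within the 0.7 kcal/mol allowed; the call is too close at B3LYP-D3(BJ)/def2-SVP; at B3LYP-D3(BJ)/def2-TZVP the lower reaction energy belongs to the methoxycarbonyl member.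

How often such an estimate holds was counted on some computed cases of the class; for further cases it may hold less often.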